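On the board we have two rings, `O=[S@@:7]1[CH2:8][CH:4]=[CH:3][C@H:5](Cc2ccccc2)[O:1]1` for the benzyl member and `O=[N+]([O-])c1cccc([C@H:5]2[CH:3]=[CH:4][CH2:8][S@@:7](=O)[O:1]2)c1` for the 3-nitrophenyl member. We read each as a ring of six atoms: O1, S7, C8, C4, C3 and C5, with a double bond between C3 and C4 and a further oxygen on S7. The group that differs stands on C5, and C8 is a plain methylene bonded to S7 in both. Benzyl puts a methylene between C5 and its phenyl ring, while 3-nitrophenyl joins its ring straight to C5, with the nitro group meta to that link.

Now the step, written out for the benzyl member: `O=[S@@:7]1[CH2:8][CH:4]=[CH:3][C@H:5](Cc2ccccc2)[O:1]1>>O=[S:7]=[O:1].c1ccc(C/[CH:5]=[CH:3]\[CH:4]=[CH2:8])cc1`. Across the arrow C8-S7 and C5-O1 break, sulfur dioxide leaves, and C5, C3, C4 and C8 remain as a diene. So the change sits right on an atom that loses a bond.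

Let us take a blind forecast from these drawings. The forecaster pictured C5 with some positive and radical character as its bond to O1 loosened. It reasoned that an aryl ring on C5 would conjugate with that centre and with the new double bond, and it thought a benzyl group would not, with its methylene in the way. The forecaster expected the nitro group to work against that help, and it judged that the meta position would keep the penalty small. It concluded that the 3-nitrophenyl member should have the lower barrier, and it guessed a size for the gap.

What follows is electronic energy at ωB97M-V/def2-TZVP on geometries from B3LYP-D3(BJ)/def2-SVP in the gas phase wherever nothing else is named, with each barrier counted from the reactant at its lowest located minimum. On the sign of the effect, the blind forecast that the 3-nitrophenyl member would have the lower barrier holds: the barrier in electronic energy above the reactant at its lowest located minimum at ωB97M-V/def2-TZVP//B3LYP-D3(BJ)/def2-SVP in the gas phase for the benzyl member, 31.5 kcal/mol, is higher than that for the 3-nitrophenyl member, 26.8 kcal/mol. The blind forecast of 2.5 kcal/mol for the gap by which the 3-nitrophenyl member would lie below the other, both barriers taken in electronic energy above the reactant at its lowest located minimum at ωB97M-V/def2-TZVP//B3LYP-D3(BJ)/def2-SVP in the gas phase, came out 2.2 kcal/mol too small. Side by side on the board, the barrier in electronic energy above the reactant at its lowest located minimum at ωB97M-V/def2-TZVP//B3LYP-D3(BJ)/def2-SVP in the gas phase of the benzyl member lies 4.7 kcal/mol above that of the 3-nitrophenyl member.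

Each saddle point is exo, with the reacting atoms in a ring of six atoms. Bond orders are Wiberg bond orders in the IAO basis, at B3LYP-D3(BJ)/def2-SVP. Next we ask about C5-O1, on the carbon that carries the changed group. Here the two members are about the same in the C5-O1 distance and the share of its change in bond order that C5-O1 has made, all at the transition state. The benzyl member shows lengths of 2.34 Å for C8-S7 and 1.99 Å for C5-O1 at the transition state of the benzyl member, and the 3-nitrophenyl member shows lengths of 2.27 Å for C8-S7 and 1.99 Å for C5-O1 at the transition state of the 3-nitrophenyl member. Then comes C8-S7 on the methylene end, where the share of its change in bond order that C8-S7 has made at the transition state of the benzyl member, 56%, is larger than that at the transition state of the 3-nitrophenyl member, 50%. On the place of the saddle point along the path, the transition state is central in both members. Where the step ends, with the two products apart, the reaction energy in electronic energy between the separate, relaxed molecules of the two sides at ωB97M-V/def2-TZVP//B3LYP-D3(BJ)/def2-SVP in the gas phase for the 3-nitrophenyl member, 7.0 kcal/mol, is lower than that for the benzyl member, 11.4 kcal/mol.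

Now the C8-S7 distance: how does it stand against the barrier across this pair?

In this pair the lower barrier in electronic energy above the reactant at its lowest located minimum at ωB97M-V/def2-TZVP//B3LYP-D3(BJ)/def2-SVP in the gas phase goes with the shorter C8-S7 distance at the transition state.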